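`C[S@H+:6][Si-:5](C1CCC1)C1CCC1`

A methyl group and a hydrogen, H6, sit on the sulfur S6, and two cyclobutyl groups sit on the silicon Si5, in the reaction as drawn: `C[S@H+:6][Si-:5](C1CCC1)C1CCC1>>C[S:6][SiH:5](C1CCC1)C1CCC1`.

The step drawn here, read from left to right, is a shift of a hydrogen from sulfur to silicon in the Lewis adduct of a silylene with a single thiol molecule, the second half of the insertion into the S-H bond, computed in the gas phase.

What does the reactant hold at its two reacting atoms? S6 carries three bonds, to the methyl carbon, to H6 and to Si5, along with a formal positive charge, and it is drawn with a defined configuration. Si5 carries three bonds as well, to S6 and to one ring carbon of each cyclobutyl group, along with a formal negative charge. Each of these rings has four carbons. Si5 bears no hydrogen in the reactant.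

Which bonds change as drawn? S6-H6 breaks and Si5-H6 forms.

What stands at the other end? The product carries no formal charge on either reacting atom. S6 has two bonds, to the methyl carbon and to Si5. Si5 has four bonds, to S6, to the former H6 and to the two cyclobutyl ring carbons.

The geometries are those optimised in the gas phase, and a solvent model enters by single-point energies on them; every barrier here is an electronic energy at B3LYP-D3(BJ)/def2-SVP; the zero of every barrier is the reactant at its lowest located minimum. For this step a barrier of 11.2 kcal/mol in the gas phase stands beside one of 14.5 kcal/mol in a conductor-like polarizable continuum model of acetonitrile: the change of medium shifts the barrier by +3.3 kcal/mol. Among the steps counted for the class, 141 in all, the median of the shifts is +3.7 kcal/mol, and +2.8 kcal/mol to +4.6 kcal/mol is the span of eight in ten; this step belongs to those counted and lies within that span. As for a further step of this class, the barrier in the gas phase plus 3.7 kcal/mol serves as the estimate of the one in the conductor-like model of acetonitrile, the margin being 0.9 kcal/mol, the farthest that the span runs from its median; the margin takes up the spread of the shift: how near a continuum model comes to a real solvent is another matter. Taking this step as the case, 11.2 kcal/mol plus 3.7 kcal/mol is 14.9 kcal/mol, beside 14.5 kcal/mol computed in the conductor-like model of acetonitrile, a distance of 0.4 kcal/mol, inside the margin; the barrier in the gas phase, left as it is, lies 3.3 kcal/mol from the value computed in the conductor-like model of acetonitrile.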